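Start with what sits on the reacting atoms of `[CH:2]#[N+:7][NH-:9].c1coc([C:8]#[N:4])n1>>c1coc(-[c:8]2[nH:9][n:7][cH:2][n:4]2)n1`: C2 and N9 each carry one hydrogen, and C8 carries an oxazole ring, attached through the ring carbon between the oxygen and the nitrogen. As drawn, from left to right, this step is a 1,3-dipolar cycloaddition of a nitrile imine to a nitrile. The nitrile imine `[CH:2]#[N+:7][NH-:9]` is a chain of three atoms. C2 is triple-bonded to N7, which bears a formal positive charge, and N7 is singly bonded to N9, which bears a formal negative charge. The nitrile `[N:4]#[C:8]c1ncco1` has a cyano group, with C8 triple-bonded to N4, on a five-membered ring that holds one oxygen and one nitrogen. The product `[cH:2]1[n:7][nH:9][c:8](-c2ncco2)[n:4]1` has no formal charges and consists of two linked five-membered rings: the oxazole and a new triazole, whose ring runs C8, N9, N7, C2, N4. Two bonds form: C2-N4 joins the carbon end of the chain to the cyano nitrogen, and N9-C8 joins the nitrogen end of the chain to the cyano carbon. Both triple bonds of the drawn starting molecules are gone on the product side, and the atoms they joined stay neighbours in the new ring. One set of geometries, optimised at B3LYP-D3(BJ)/def2-SVP, serves both levels; a reaction energy is the difference between the separate, relaxed molecules of the two sides; the comparison is of electronic energies in the gas phase. This step's reaction energy is -88.9 kcal/mol at B3LYP-D3(BJ)/def2-SVP and -81.3 kcal/mol at B3LYP-D3(BJ)/def2-TZVP; that is a shift of +7.6 kcal/mol. Within the class, over 63 counted steps, the median shift is +9.2 kcal/mol and eight of ten fall between +8.1 kcal/mol and +10.5 kcal/mol; this step, one of those counted, lies under that span. As to a further step of the class, add 9.2 kcal/mol to its reaction energy at B3LYP-D3(BJ)/def2-SVP to estimate the one at B3LYP-D3(BJ)/def2-TZVP, give or take 1.3 kcal/mol, that span's farthest reach from its median; the margin tells how well the one level can stand in for the other in this class, not how accurate either is. On this step: -88.9 kcal/mol plus 9.2 kcal/mol gives -79.7 kcal/mol, where B3LYP-D3(BJ)/def2-TZVP gives -81.3 kcal/mol, 1.6 kcal/mol away, outside the margin.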